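`C/[CH:3]=[CH:5]\[C:9](N)=[CH2:4]`

Four carbons make up the ring in which the bonds change at the saddle point: C3, C5, C9 and C4. In the open-chain starting material `C/[CH:3]=[CH:5]\[C:9](N)=[CH2:4]` they stand in a row. C3 carries the methyl group and is doubly bonded to C5. C5 is singly bonded to C9, the carbon that bears the amino group. C9 is doubly bonded to the methylene end C4. The two ends of that row, C3 and C4, share no bond as drawn.

In the product `C[CH:3]1[CH2:4][C:9](N)=[CH:5]1` they do. C3-C4 forms. C9-C4 drops to a single bond, C5-C3 drops to a single bond, and C9-C5 rises to a double bond. What was a chain with two double bonds is now a cyclobutene that keeps the amino group on one of its doubly bonded carbons and the methyl group on a saturated ring carbon. One new bond and three changes of bond order, all in the same step.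

A chemist who wants to use a result like this asks two plain things. How high is the climb from the open chain to the saddle point? And how much does that number move when the same structures are handed to another level of theory?

A word on bookkeeping comes before any energy: what follows is electronic energy at B3LYP-D3(BJ)/def2-SVP in the gas phase wherever nothing else is named, with each barrier counted from the minimum at the reactant end of the path. The saddle point and the minima on both sides of it were optimised at that level, and the other levels only re-evaluate the energies of those structures.

For the climb itself, the calculation finds a 45.2 kcal/mol barrier in electronic energy above the minimum at the reactant end of the path at B3LYP-D3(BJ)/def2-SVP in the gas phase. Across the whole step it returns a reaction energy in electronic energy between the minima at the two ends of the path at B3LYP-D3(BJ)/def2-SVP in the gas phase that comes to 6.4 kcal/mol.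

What does the dispersion term do to the climb? With that term taken out, the result is a 45.5 kcal/mol barrier in electronic energy above the minimum at the reactant end of the path at B3LYP/def2-SVP//B3LYP-D3(BJ)/def2-SVP in the gas phase. Set side by side, at B3LYP-D3(BJ)/def2-SVP, in electronic energy, the D3(BJ) dispersion term moves the barrier, counted from the minimum at the reactant end of the path, by 0.3 kcal/mol, which counts as about the same.

What comes out at the third level? There the same structures yield a 47.6 kcal/mol barrier in electronic energy above the minimum at the reactant end of the path at M06-2X/def2-TZVP//B3LYP-D3(BJ)/def2-SVP in the gas phase, and the step as a whole has a reaction energy in electronic energy between the minima at the two ends of the path at M06-2X/def2-TZVP//B3LYP-D3(BJ)/def2-SVP in the gas phase that comes to 6.1 kcal/mol. Against the starting level, in electronic energy in the gas phase, the change from B3LYP-D3(BJ)/def2-SVP to M06-2X/def2-TZVP//B3LYP-D3(BJ)/def2-SVP raises the barrier, counted from the minimum at the reactant end of the path, by 2.4 kcal/mol.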